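Take the structure `[RhH2+:7]<-1<-2(<-[CH2:2]=[CH:8]1Cn1cc(n[n:3]1)COc1ccccc1)(<-[OH:5]C)<-[P:4](c1ccccc1[P:1]2(C)C)(C)C>>[RhH+:7]<-1(<-[P:4](c2c([P:1]1(C)C)cccc2)(C)C)([C@@H:8]([CH3:2])Cn1[n:3]nc(c1)COc1ccccc1)<-[OH:5]C` and start at its phenyl ring. That ring carries an oxygen, which leads through a methylene group to a carbon of a triazole ring. On the far side of the triazole, the ring nitrogen bonded to N3 carries a second methylene group, and this group ends at C8, the inner carbon of a terminal alkene. C8 and its partner C2 lend electrons to Rh7 through one side-on hold, and there the walk arrives. The ligands of Rh7 at the start include bis(dimethylphosphino)benzene and methanol. P1 and P4 each carry methyl groups, H5 sits on the oxygen of the alcohol, and Rh7 holds H7 along with a second hydride.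

In kind, the step is an insertion of an alkene into one rhodium-hydrogen bond of a cationic dihydride. C2-H7 forms while Rh7-H7 and Rh7-C2 turn into an agostic contact. A neural network potential named OrbMol v2 supplied both geometries and energies. The complex holds a single positive charge in all, with no counterion.

The drawing leaves four questions open. How does the alkene lie against Rh7-H7? How many arrangements of the ligands were computed? Does H5 reach N3? Does the metal keep any hold on H7 and C2 at the end?

The alkene starts lined up with the bond from Rh7 to H7, so no turn is in the barrier. One arrangement of the ligands was computed. H5···N3 stays at 1.8 Å throughout. The drawing omits it, but at the end H7 and C2 are still held by Rh7, an agostic contact.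

The shape can now be followed across the three points. At the top of the barrier Rh7-H7 reads 1.63 Å; it is 1.58 Å in the starting form and 1.87 Å in the final form. Rh7-C2 is 2.25 Å in the starting form, 2.23 Å at the top of the barrier and 2.34 Å in the final form. The angle Rh7-H7-C2 reads about 90° at the top of the barrier, against 69° in the starting form and 98° in the final form. At the top of the barrier C8-C2 measures 1.42 Å; it is 1.37 Å in the starting form and 1.50 Å in the final form. At the top of the barrier Rh7-P4 stands at 2.30 Å; it is 2.35 Å in the starting form and 2.21 Å in the final form. In the starting form Rh7-P1 is 2.25 Å, at the top of the barrier 2.30 Å, in the final form 2.34 Å. Rh7-C8 runs from 2.16 Å at the top of the barrier to 2.07 Å in the final form. In the final form C2-H7 is 1.18 Å. The saddle-point length of C2-H7 is left out, as the method fixes it less well.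

The energies remain. OrbMol v2 was fitted to ωB97M-V/def2-TZVPD, and a small network taught at this level on like steps corrected the electronic energies. Electronic energies hold no zero-point energy, and a hydrogen moves in this step. The scale is gas-phase electronic energy, from the starting minimum. The insertion takes a climb of 5.3 kcal/mol to the saddle point. One initial conformer stands behind the barrier. End minus start comes to -0.6 kcal/mol, and the two count as level.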